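Which bonds have to be made and broken to get from one side to the other in `C[N+:4](=[CH2:1])[C-:7](C#N)[C:9](C1OCCO1)=[O:3]>>C[N:4]1[CH2:1][O:3][C:9](C2OCCO2)=[C:7]1C#N`?

As drawn, from left to right, this step is a ring closure of an acyl azomethine ylide to a 4-oxazoline.

Let us begin with the one bond that has to be made: C1-O3, between the methylene carbon and the carbonyl oxygen of the same molecule. No bond has to break outright; the other changes are changes of drawn bond order. N4-C1 drops to a single bond. C9-O3 drops to a single bond as well. C7-C9 rises to a double bond.

Now look at the molecule on each side. The reactant is a single molecule with two formal charges, a plus on N4 and a minus on C7. Its C1 is a methylene end with two hydrogens, doubly bonded to N4, and its O3 is the oxygen of the ketone carbonyl at C9. The product is a single neutral molecule, and its new ring has five members. On the product side, C1 is a ring carbon that keeps its two hydrogens and is singly bonded to both N4 and O3. At the reacting atoms, a methyl group stands on N4 and a cyano group on C7. C9 carries a dioxolane ring, attached through the ring carbon that lies between its two oxygens.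

Each reaction energy is the difference between the reactant and the product, each at its lowest located minimum: what the product side has, less what the reactant side has; the class is one in which one molecule becomes another; the level is B3LYP-D3(BJ)/def2-SVP in the gas phase, for geometries and harmonic frequencies too; 298.15 K, every species an ideal gas at 1 atm; the entropy term means minus the temperature times the entropy of the product side less that of the reactant side, so lost entropy shows as a plus. For this step the calculation gives a reaction energy of -1.8 kcal/mol in electronic energy and of -0.4 kcal/mol in free energy: its correction is +1.4 kcal/mol. The number of molecules stays the same, so translation and nearly all rotation carry over: the entropy term alone comes to +0.7 kcal/mol; the remaining +0.7 kcal/mol of the correction comes from zero-point energy and thermal enthalpy. Taking every class together, over 17,607 computed steps in which one molecule becomes another, none larger than 26 non-hydrogen atoms, +0.1 kcal/mol is the median correction, and from -1.6 kcal/mol to +3.1 kcal/mol lie four in five; so the rule by the count of molecules reads, for a step of no known class: its electronic reaction energy unchanged, with 3.0 kcal/mol as the margin. Among 55 counted steps of this class the median correction is +1.3 kcal/mol; +0.8 kcal/mol to +1.8 kcal/mol holds four in five; this step's own correction lies inside that range. The class's own rule puts the reaction energy in free energy of a further step of the class at its electronic reaction energy plus 1.3 kcal/mol, margin 0.5 kcal/mol, and at least four in five of the counted corrections lie that near the median; neither margin says how accurate a reaction energy is at this level: each measures the spread of the correction. This step by the count of molecules: -1.8 kcal/mol unchanged, against -0.4 kcal/mol from the calculation, a gap of 1.4 kcal/mol, inside the count's margin of 3.0 kcal/mol. By the class's median, -1.8 kcal/mol plus 1.3 kcal/mol, the estimate for this step is -0.5 kcal/mol: a gap of 0.1 kcal/mol to the computed -0.4 kcal/mol, inside the class's margin of 0.5 kcal/mol; of the two the class's rule lands nearer.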